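The forecaster could see two drawn reactants, the drawn product and the list of bonds that change; it could see no geometry and no energy. The reactants are `[H]/N=[CH:5]/[C:1](N)=O` and `C[C:7](N)=[O:8]`, and the product is the single molecule `[H]/N=[CH:5]/[C:7](C)(N)[O:8][C:1](N)=O`. Read off the drawings, the job is plain enough. C1-C5 breaks. C7-C5 forms and O8-C1 forms. The double bond C7-O8 drops to a single bond. The amide carbon C1 with its amino group and its oxygen is bonded to C5 in the reactant and to O8 in the product, while the imine carbon C5 is bonded to C7 in the product. The four reacting atoms C1, C5, C7 and O8 form a ring of four atoms at the transition state.

The forecaster reasoned that a four-centre exchange of this kind has no good orbital pairing. It reasoned that the bond between two unsaturated carbons would have to be given up in large part before the new bonds could pay anything back. The forecaster thought that C7, as an amide carbon, would be a poor electrophile, and that it would forfeit the amide's stabilisation on becoming tetrahedral. Both points should push the barrier up, in the forecaster's view. On the other side, the forecaster pictured the step as something like an acyl transfer from C5 to O8, with an oxygen lone pair going into C1, and it thought that this would help somewhat. The four-membered arrangement was expected to remain costly all the same.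

For the look of the transition state, the forecaster argued that the product would lie roughly level with the reactants or somewhat above them. With that balance and a strongly stretched breaking bond, it expected a central transition state. For the geometry, the forecaster expected C1-C5 to be stretched well beyond a normal single bond. It reasoned that the oxygen should be engaging C1 at a distance not much above a bonded one, since it judged the lone-pair attack to be the easiest part of the change.

The saddle point and the energies are the RGD1 data set's: electronic energies at B3LYP-D3/TZVP in the gas phase, each side as the set optimised it, each molecule on its own. The set assigned the saddle point to this reaction with a trained classifier and reports no path followed from it at a DFT level. Bond orders (Wiberg, IAO basis) and IAO charges are ours, at B3LYP-D3(BJ)/def2-SVP on the set's geometries.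

The geometry comes before the energies. For the breaking bond, the optimised saddle point has C1-C5 at 1.97 Å at the transition state. The forecast of 2.10 Å for C1-C5 was 0.13 Å too long, which counts as a hit. The new bond from oxygen to the amide carbon is next, and the same structure shows O8-C1 at 1.53 Å. As to this distance, the forecast of 1.75 Å for O8-C1 was 0.22 Å too long. The remaining side of the ring is the new carbon-carbon bond, found with C7-C5 at 2.24 Å.

The bond orders tell how much of each bond is there in that one picture. The saddle point carries a C1-C5 bond order of 0.44, an O8-C1 bond order of 0.69 and a C7-C5 bond order of 0.24. The carbonyl bond of the acetamide partner has a C7-O8 bond order of 1.10. In shares of each bond's change, C1-C5 has made 55% of its change in bond order, O8-C1 has made 65% of its change in bond order, and C7-C5 has made 25% of its change in bond order. For the two new bonds set side by side, O8-C1 is further along than C7-C5 at the transition state. Over the whole set, the three forming and breaking bonds have made 48% of their change in bond order on average at the transition state. On the position of the saddle point between the two sides, the blind forecast that the transition state would be central holds: the saddle point is central.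

Now the energies. The balance between the two sides is a reaction energy that comes to -0.3 kcal/mol. For the back reaction the calculation finds a reverse barrier of 70.6 kcal/mol above the product. In the forward direction the climb comes out as a 70.3 kcal/mol barrier above the separate reactants. The blind forecast of 85.0 kcal/mol for the barrier was 14.7 kcal/mol too high.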